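`CC(C)O/[CH:8]=[CH:9]\[CH2:6][O:1][C:2]#[N:5]>>CC(C)O[C@@H:8]([CH:9]=[CH2:6])[N:5]=[C:2]=[O:1]`

`COc1ccc(/[CH:8]=[CH:9]\[CH2:6][O:1][C:2]#[N:5])cc1>>COc1ccc([C@@H:8]([CH:9]=[CH2:6])[N:5]=[C:2]=[O:1])cc1`

One class holds both reactions shown: taken from left to right as drawn, either one is a [3,3]-sigmatropic rearrangement of an allylic cyanate or thiocyanate to an isocyanate or isothiocyanate.

Common to the isopropoxy member and the 4-methoxyphenyl member is the allylic cyanate unit on the left-hand side: a chain of three carbons, C8, C9 and C6, with the double bond C9-C8, and with C6 joined to O1, which carries the cyano group of C2 and N5. Common to them as well is the right-hand side: an isocyanate group, N5, C2 and O1 in a row, with N5 bound to C8, and a vinyl group of C9 and C6 on C8.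

The right-hand side has the bond N5-C8, which the left-hand side lacks, and O1-C6 is lost. As drawn, C2-O1 rises to a double bond, as does C6-C9; C9-C8 drops to a single bond; and N5-C2, a triple bond on the left-hand side, is a double bond on the right-hand side.

The one group that is changed stands on C8. In the isopropoxy member it is an isopropoxy group, bound through its oxygen; in the 4-methoxyphenyl member it is a 4-methoxyphenyl ring, bound through a ring carbon. On each side the group sits directly on an atom whose bonds change: C8 is an end of the double bond on the left-hand side and the carbon bearing N5 on the right-hand side.

The level B3LYP-D3(BJ)/def2-SVP and electronic energy are common to the four reaction energies; lower means more negative or less positive, and a lower member is named only where the two differ by more than 1.0 kcal/mol; both reaction energies are defined alike: the difference between the reactant and the product, each at its lowest located minimum, with the left-hand side subtracted; the structures of reactants and products were optimised once, in the gas phase, and both media use them.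

Taken in the gas phase, the reaction energy is -25.0 kcal/mol in the isopropoxy member's case and -27.1 kcal/mol in the 4-methoxyphenyl member's; the 4-methoxyphenyl member's reaction energy is the lower of the two, by 2.1 kcal/mol.

In a conductor-like polarizable continuum model of acetonitrile, -21.7 kcal/mol is computed as the reaction energy of the isopropoxy member, -24.5 kcal/mol as that of the 4-methoxyphenyl member; the difference comes to 2.8 kcal/mol, and the lower value belongs to the 4-methoxyphenyl member.

The difference, the 4-methoxyphenyl member's reaction energy less the isopropoxy member's, is what a formal exchange would cost or give: the 4-methoxyphenyl member's reaction forwards together with the isopropoxy member's backwards.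

As the medium changes, the isopropoxy member's reaction energy shifts by +3.3 kcal/mol, the 4-methoxyphenyl member's by +2.6 kcal/mol: the difference goes from -2.1 kcal/mol to -2.8 kcal/mol, a change of 0.7 kcal/mol.

For 205 pairs from 147 reactions of the class, a reaction energy shifts by 2.8 kcal/mol in the median, a difference by 0.5 kcal/mol (sizes only); eight in ten differences change by 1.0 kcal/mol at most; a lower member can be named in the gas phase in 151 pairs: in the conductor-like model of acetonitrile the same member is lower in 136, the other in none, and the call is too close in 15; this pair is part of that count.

Looking ahead to the next pair of this class, take the difference as it stands in the gas phase and use that value in the conductor-like model of acetonitrile: eight pairs out of ten stay within 1.0 kcal/mol; in 136 of the 151 ranked pairs the lower member stays the same; for a single reaction energy the median shift is 2.8 kcal/mol, two times the difference's 0.5 kcal/mol or more; the counts compare one setting with the other and give no verdict on the continuum model.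

The rule, applied to this pair, misses by 0.7 kcal/mol, within the 1.0 kcal/mol allowed; the ranking is the same both times: the 4-methoxyphenyl member lies lower in the gas phase and in the conductor-like model of acetonitrile.

How often such an estimate holds was counted on some computed cases of the class; for further cases it may hold less often.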